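Here is the step on the board today: `C1COC([C@H:5]2[O:1][O:6][O:2][CH2:3]2)O1>>[O+:2]([O-:6])=[CH2:3].C1COC([CH:5]=[O:1])O1`. As drawn, from left to right, this step is a cycloreversion of a primary ozonide to a carbonyl oxide and a carbonyl compound. Which bonds have to be broken, and which made? Two break: C3-C5 and O6-O1. What is new on the product side, then? You find no new pair of bonded atoms there; instead, C3-O2 rises to a double bond, and O1-C5 rises to a double bond. Now take the left side. What is that molecule? You have a five-membered ring built from C3, C5 and a chain of three oxygens: O1 is bonded to C5, O2 is bonded to C3, and O6 links O1 and O2. C3 is a methylene carbon with two hydrogens. C5 carries one hydrogen and a further five-membered ring, attached through the carbon bonded to both of that ring's oxygens, with an ethylene bridge closing it. And the right side? You have two molecules. In the first, O2 bears the positive formal charge and O6, bonded to O2 alone, bears the negative one. In the second, C5 and O1 form an aldehyde group on the dioxygenated ring. Both levels are run on one set of geometries, from B3LYP-D3(BJ)/def2-SVP; by reaction energy is meant the difference between the separate, relaxed molecules of the two sides; the comparison is of electronic energies in the gas phase. For this step the calculation gives a reaction energy of 9.9 kcal/mol at B3LYP-D3(BJ)/def2-SVP and of 12.7 kcal/mol at ωB97M-V/def2-TZVP, a shift of +2.8 kcal/mol. For this class (31 counted steps), shifts run from +2.5 kcal/mol to +4.1 kcal/mol in eight cases of ten, with a median of +3.5 kcal/mol; among those counted, this step lies inside that span. For a further step of this class, its reaction energy at B3LYP-D3(BJ)/def2-SVP plus 3.5 kcal/mol stands for the one at ωB97M-V/def2-TZVP, with a margin of 1.0 kcal/mol, as far as that span reaches from the median; what the margin covers is the shift's spread among the counted steps, not the error of either level. Worked on this step, 9.9 kcal/mol plus 3.5 kcal/mol makes 13.4 kcal/mol, where ωB97M-V/def2-TZVP gives 12.7 kcal/mol; the two values lie 0.7 kcal/mol apart, inside the margin.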